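Start with the bonds in `CC[c:3]1[n:6][n:4][cH:1][n:10][n:5]1.CO[C:8]#[CH:11]>>CC[C@:3]12[N:6]=[N:4][C@H:1]([N:10]=[N:5]1)[CH:11]=[C:8]2OC`: C3-C8 and C1-C11 have to be made, and no bond is drawn as breaking outright. What else changes in the drawing? C3 carries the ethyl group, C1 carries its hydrogen, and these two atoms stand opposite each other in the six-membered ring. C8 carries the methoxy group, and C8-C11, a triple bond in the alkyne, is a double bond in the product. N5-N10 rises to a double bond, and so does N6-N4, while C3-N5, C3-N6, N10-C1 and N4-C1 drop to single bonds. As drawn, from left to right, this step is a Diels-Alder reaction of an azine with an alkyne.

So what is open? How high is the saddle point of this step, and which number do you call its barrier? Does the answer change with the kind of energy, and with the zero of the count?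

Unless something else is named, barriers are counted from the separated molecules and given in electronic energy, in the gas phase, at ωB97M-V/def2-TZVP//B3LYP-D3(BJ)/def2-SVP. On that footing the step has a 17.2 kcal/mol barrier above the separated molecules, in electronic energy at ωB97M-V/def2-TZVP//B3LYP-D3(BJ)/def2-SVP in the gas phase.

Now walk through the kinds of energy. What does zero-point energy do? The step now carries an 18.2 kcal/mol barrier above the separated molecules, in electronic energy with zero-point energy at ωB97M-V/def2-TZVP//B3LYP-D3(BJ)/def2-SVP in the gas phase. And enthalpy? Here you have a 17.6 kcal/mol barrier above the separated molecules, in enthalpy at ωB97M-V/def2-TZVP//B3LYP-D3(BJ)/def2-SVP in the gas phase. Then comes free energy, and the calculation arrives at a 31.7 kcal/mol barrier above the separated molecules, in free energy (harmonic, 1 atm) at ωB97M-V/def2-TZVP//B3LYP-D3(BJ)/def2-SVP in the gas phase. What about the low modes? Their treatment gives a 31.7 kcal/mol barrier above the separated molecules, in free energy (low modes after Grimme, 1 atm) at ωB97M-V/def2-TZVP//B3LYP-D3(BJ)/def2-SVP in the gas phase. One setting remains. The standard state of a free energy for dissolved molecules is the reference concentration, conventionally unit molarity, at which each species is counted. With that reference the step has a 29.8 kcal/mol barrier above the separated molecules, in free energy (low modes after Grimme, 1 M) at ωB97M-V/def2-TZVP//B3LYP-D3(BJ)/def2-SVP in the gas phase.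

Now the zero. Everything so far starts from the separated molecules. But the two partners also form a complex, a minimum at the reactant end of the path. From that minimum the step has a 22.9 kcal/mol barrier above the complex of the two partners, in electronic energy at ωB97M-V/def2-TZVP//B3LYP-D3(BJ)/def2-SVP in the gas phase. The same complex serves as zero for a 25.0 kcal/mol barrier above the complex of the two partners, in free energy (low modes after Grimme, 1 M) at ωB97M-V/def2-TZVP//B3LYP-D3(BJ)/def2-SVP in the gas phase.

Set the two zeros side by side: counted from the complex of the two partners the barrier in electronic energy at B3LYP-D3(BJ)/def2-SVP in the gas phase is 8.3 kcal/mol higher than counted from the separated molecules. One caution: in a basis of this size each partner borrows the other's basis functions once the two are close, which lowers the complex and the transition state by a few kcal/mol against the separated molecules (basis-set superposition).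

Where does the step lead? It leads to `CC[C@:3]12[N:5]=[N:10][C@H:1]([CH:11]=[C:8]1OC)[N:4]=[N:6]2`, in which C3 and C1 are joined by three bridges: two of two nitrogens each, and one of two carbons. The path has a reaction energy of -40.5 kcal/mol between the minima at the two ends of the path, in electronic energy at B3LYP-D3(BJ)/def2-SVP in the gas phase. The step has a reaction energy of -43.1 kcal/mol between the minima at the two ends of the path, in electronic energy at ωB97M-V/def2-TZVP//B3LYP-D3(BJ)/def2-SVP in the gas phase.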